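`C[CH:2]=[N+:7]=[N-:9].C[C:3](Oc1ccccc1)=[CH2:1]`

The ring in which the bonds change at the saddle point has five atoms, C2, N7 and N9 from the diazo compound and C3 and C1 from the alkene, in `C[CH:2]=[N+:7]=[N-:9].C[C:3](Oc1ccccc1)=[CH2:1]>>C[C@H:2]1[N:7]=[N:9][C@@:3](C)(Oc2ccccc2)[CH2:1]1`. As drawn, from left to right, this step is a 1,3-dipolar cycloaddition of a diazo compound to an alkene. C2 carries a methyl group and one hydrogen, and N9 is the terminal nitrogen of the diazo unit. C3 carries a methyl group and the phenoxy group, and C1 is the methylene end of the alkene. Two bonds form, C2-C1 and N9-C3. C2-N7 drops to a single bond, and C1-C3 drops to a single bond. The saddle point and the minima on both sides were optimised at B3LYP-D3(BJ)/def2-SVP in gas phase, and every other level in this paragraph is a single point on those geometries. How high is the barrier at the level of the geometry, what is the reaction energy, and how far do these numbers differ from level to level?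

Throughout, unless the sentence names something else, read every energy as electronic energy at B3LYP-D3(BJ)/def2-SVP in the gas phase and every barrier as measured from the separated molecules. The level of the geometry assigns the step a 13.9 kcal/mol barrier above the separated molecules, in electronic energy at B3LYP-D3(BJ)/def2-SVP in the gas phase. For the two ends of the step, the calculation arrives at a -35.4 kcal/mol reaction energy between the separate, relaxed molecules of the two sides, in electronic energy at B3LYP-D3(BJ)/def2-SVP in the gas phase.

The next single point keeps the same basis set and leaves out the dispersion term. It yields a 21.1 kcal/mol barrier above the separated molecules, in electronic energy at B3LYP/def2-SVP//B3LYP-D3(BJ)/def2-SVP in the gas phase. The two ends of the step then stand at a -26.3 kcal/mol reaction energy between the separate, relaxed molecules of the two sides, in electronic energy at B3LYP/def2-SVP//B3LYP-D3(BJ)/def2-SVP in the gas phase. At B3LYP-D3(BJ)/def2-SVP, in electronic energy, the D3(BJ) dispersion term lowers the barrier, counted from the separated molecules, by 7.2 kcal/mol.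

Another functional on the same basis set, with a dispersion term of its own, comes next. Its single point gives the step a 13.4 kcal/mol barrier above the separated molecules, in electronic energy at PBE0-D3(BJ)/def2-SVP//B3LYP-D3(BJ)/def2-SVP in the gas phase. Between the two ends lies a -42.9 kcal/mol reaction energy between the separate, relaxed molecules of the two sides, in electronic energy at PBE0-D3(BJ)/def2-SVP//B3LYP-D3(BJ)/def2-SVP in the gas phase. In electronic energy in the gas phase, the change from B3LYP-D3(BJ)/def2-SVP to PBE0-D3(BJ)/def2-SVP//B3LYP-D3(BJ)/def2-SVP moves the barrier, counted from the separated molecules, by 0.5 kcal/mol: the two values count as about the same.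

Two levels remain, and they share a second basis set. The first of them returns a 16.8 kcal/mol barrier above the separated molecules, in electronic energy at M06-2X/6-311+G(d,p)//B3LYP-D3(BJ)/def2-SVP in the gas phase. For the ends of the step it returns a -41.2 kcal/mol reaction energy between the separate, relaxed molecules of the two sides, in electronic energy at M06-2X/6-311+G(d,p)//B3LYP-D3(BJ)/def2-SVP in the gas phase. In electronic energy in the gas phase, the change from B3LYP-D3(BJ)/def2-SVP to M06-2X/6-311+G(d,p)//B3LYP-D3(BJ)/def2-SVP raises the barrier, counted from the separated molecules, by 2.9 kcal/mol. The last single point yields a 17.9 kcal/mol barrier above the separated molecules, in electronic energy at ωB97X-D/6-311+G(d,p)//B3LYP-D3(BJ)/def2-SVP in the gas phase. Its value for the two ends is a -41.7 kcal/mol reaction energy between the separate, relaxed molecules of the two sides, in electronic energy at ωB97X-D/6-311+G(d,p)//B3LYP-D3(BJ)/def2-SVP in the gas phase. In electronic energy in the gas phase, the change from B3LYP-D3(BJ)/def2-SVP to ωB97X-D/6-311+G(d,p)//B3LYP-D3(BJ)/def2-SVP raises the barrier, counted from the separated molecules, by 4.0 kcal/mol.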